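`[cH:7]1[cH:10][n:4][n:9][cH:1][n:8]1.C[C:2](C)=[CH2:3]>>C[C:2]1(C)[C@H:10]2[CH:7]=[N:8][C@H:1]([N:9]=[N:4]2)[CH2:3]1`

`[cH:7]1[cH:10][n:4][n:9][cH:1][n:8]1.CC(C)[C:2](C)=[CH2:3]>>CC(C)[C@:2]1(C)[C@H:10]2[CH:7]=[N:8][C@H:1]([N:9]=[N:4]2)[CH2:3]1`

The pair shown is made of two reactions of a single class: each time, from left to right as drawn, a Diels-Alder reaction of an azine with an alkene or allene.

One thing differs between the two drawings: the methyl member carries a methyl group on C2 where the isopropyl member carries an isopropyl group. The rest of these notes goes for both members. Left-hand side: two separate molecules, the azine, a six-membered ring of three nitrogens and three carbons, and the alkene, with its double bond between C2 and C3. Right-hand side: one bicyclic molecule. C10-C2 forms and C1-C3 forms. C10 and C1 are three bonds apart along the N4-N9 edge of the azine ring, and they become the bridgeheads. No link between two atoms is gone, but several bonds change their drawn order. C2-C3 drops to a single bond. In the azine ring, C10-N4, N9-C1, C7-C10 and C1-N8 each drop to a single bond, while N4-N9 rises to a double bond and C7-N8 rises to a double bond. Three two-atom bridges now join C10 and C1: C7 and N8, N4 and N9, C2 and C3. The changed group sits directly on C2, an atom whose bonds change, on each side: on an alkene carbon at the left, and on a bridge carbon bonded to C10 and C3 at the right.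

The structures of reactants and products were optimised once, at B3LYP-D3(BJ)/def2-SVP, and both levels use them; both reaction energies are defined alike: the difference between the separate, relaxed molecules of the two sides, with the left-hand side subtracted; only the level changes; the reaction energies stay electronic and in the gas phase; lower means further towards the negative; at 1.0 kcal/mol or less apart, two reaction energies are too close to call. At B3LYP/def2-SVP, -4.4 kcal/mol is computed as the reaction energy of the methyl member, -2.3 kcal/mol as that of the isopropyl member; the methyl member's reaction energy is the lower of the two, by 2.1 kcal/mol. The methyl member's reaction energy at B3LYP-D3(BJ)/def2-SVP amounts to -13.7 kcal/mol, the isopropyl member's to -13.2 kcal/mol, 0.5 kcal/mol from each other: no lower member is named. The isopropyl member's reaction energy less the methyl member's equals the energy of an exchange on paper, in which the isopropyl member's reaction runs forwards and the methyl member's backwards. The shifts from B3LYP/def2-SVP to B3LYP-D3(BJ)/def2-SVP are -9.3 kcal/mol (the methyl member) and -10.9 kcal/mol (the isopropyl member); the difference was +2.1 kcal/mol and becomes +0.5 kcal/mol: a change of 1.6 kcal/mol. For this class the count runs over 319 pairs, which draw on 277 reactions: by size, reaction energies shift by 10.3 kcal/mol in the median and differences change by 1.0 kcal/mol; eight in ten differences change by no more than 2.0 kcal/mol; 261 pairs can be ranked at B3LYP/def2-SVP, and at B3LYP-D3(BJ)/def2-SVP the ranking is unchanged in 209, reversed in 1 and lost, as too close, in 51; this pair was itself counted for the class. In the case of one more pair from this class, no correction is applied: the difference at B3LYP/def2-SVP is taken over at B3LYP-D3(BJ)/def2-SVP, and eight times out of ten that misses by 2.0 kcal/mol or less; the ranking is kept in 209 of 261 ranked pairs; a difference changes by 1.0 kcal/mol in the median, a reaction energy on its own shifts by 10.3 kcal/mol: at least twice as much; the counts compare one setting with the other and give no verdict on either level. This pair's own difference changes by 1.6 kcal/mol between the two settings, within the rule's 2.0 kcal/mol; and a ranking is possible at B3LYP/def2-SVP (the methyl member lower) but not at B3LYP-D3(BJ)/def2-SVP.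

How often such an estimate holds was counted on some computed cases of the class; for further cases it may hold less often.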